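The groups at the reacting atoms can be read from `C1CC1[NH2+:7][BH3-:8].CC/[CH:3]=[N:9]/C>>C1CC1[NH:7][BH2:8].CC[CH2:3][NH:9]C`. As drawn, from left to right, this step is a transfer of two hydrogens from an amine borane to an imine.

What sits at each reacting atom? In `[BH3-:8][NH2+:7]C1CC1`, N7 carries a cyclopropyl group, H7, one further hydrogen and B8, and it bears the formal positive charge. B8 carries H8 and two further hydrogens, and it bears the formal negative charge. In `CC/[CH:3]=[N:9]/C`, C3 carries an ethyl group and one hydrogen, N9 carries a methyl group, and a double bond joins C3 to N9.

Which bonds change? Two bonds break, H7-N7 and B8-H8, and two form, H7-N9 and H8-C3. H7 passes from N7 to N9, and H8 passes from B8 to C3.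

What is new in the products? C3-N9 drops to a single bond. In `CC[CH2:3][NH:9]C`, C3 now bears two hydrogens beside its ethyl group, and N9 bears one hydrogen beside its methyl group. In `[BH2:8][NH:7]C1CC1`, N7 bears one hydrogen, B8 bears two, and neither atom carries a formal charge.

On geometries from B3LYP-D3(BJ)/def2-SVP throughout: electronic energies in the gas phase, with barriers from the separated molecules.

From M06-2X/def2-TZVP to ωB97M-V/def2-TZVP this step's barrier goes from 13.6 kcal/mol to 14.4 kcal/mol: by +0.8 kcal/mol. The 122 steps of its class computed alike show +1.6 kcal/mol in the median for that change, eight of ten between +0.9 kcal/mol and +2.1 kcal/mol: this step lies under the lower end of that span. On a next step computed alike the M06-2X/def2-TZVP barrier and the class's median together estimate the barrier that ωB97M-V/def2-TZVP would give, allowance 0.7 kcal/mol: of the steps counted, eight of ten or more bear that out. With no median added, this step's two barriers, 13.6 kcal/mol and 14.4 kcal/mol, are 0.8 kcal/mol apart; after the median is added the sum, 15.2 kcal/mol, stands 0.8 kcal/mol away, outside the allowance. The 122 steps counted include this step.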